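`F[C:10]1=[C:9](c2ccccc2)[O:8][C:4](=[O:6])[C:7]1=[O:5]>>[O+:6]#[C-:4].F[C:10]([C:9](c1ccccc1)=[O:8])=[C:7]=[O:5]`

`c1ccc([C:9]2=[C:10](C3CCC3)[C:7](=[O:5])[C:4](=[O:6])[O:8]2)cc1>>[O+:6]#[C-:4].c1ccc([C:9](=[O:8])[C:10](C2CCC2)=[C:7]=[O:5])cc1`

One class holds both reactions shown: taken from left to right as drawn, either one is a loss of carbon monoxide from a furan-2,3-dione to an alpha-oxoketene.

The same skeleton serves both the fluoro member and the cyclobutyl member. Each left-hand side is a single molecule, a five-membered ring of one oxygen and four carbons, and each right-hand side is two molecules, one of them carbon monoxide in both cases. The ring runs from O8 through C4, C7, C10 and C9 back to O8. C4 carries O6 and C7 carries O5, each as a carbonyl oxygen, and C9 is joined to C10 by the double bond of the ring. On the right-hand side the ring is gone: O8-C4 breaks and C4-C7 breaks, leaving C4 and O6 as carbon monoxide, with C4-O6 drawn as a triple bond. The other product is an open chain. In it C7-C10 rises to a double bond, C10-C9 drops to a single bond and O8-C9 rises to a double bond, so that C7 is the central carbon of a ketene and C9 a ketone carbon. The one group that is changed is the substituent on C10: fluorine in the fluoro member, a cyclobutyl ring in the cyclobutyl member, bonded through one of its ring carbons. On the left-hand side it stands on C10, an atom whose bonds change, next to C7 and C9 and two bonds from C4 and from O8. On the right-hand side it stands on that same atom, the chain carbon between C7 and C9.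

Which member has the lower, that is the more negative, reaction energy is said only for differences above 1.0 kcal/mol; the structures of reactants and products were optimised once, at B3LYP-D3(BJ)/def2-SVP, and their harmonic frequencies come from that level too; both reaction energies are defined alike: the difference between the separate, relaxed molecules of the two sides, with the left-hand side subtracted; only the kind of energy changes; level and medium stay B3LYP-D3(BJ)/def2-SVP and the gas phase; each free energy is that of ideal gases at 1 atm and 298.15 K; one molecule ends as two in both reactions: translation and rotation are gained at the cost of vibration, a gain of entropy that the free energy counts and the electronic energy does not.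

The reaction energies in electronic energy are 31.6 kcal/mol (the fluoro member) and 24.0 kcal/mol (the cyclobutyl member): the cyclobutyl member is lower in reaction energy by 7.6 kcal/mol.

Taken in free energy, the reaction energy is 15.2 kcal/mol in the fluoro member's case and 8.0 kcal/mol in the cyclobutyl member's; the cyclobutyl member's reaction energy is the lower of the two, by 7.2 kcal/mol.

The difference, the cyclobutyl member's reaction energy less the fluoro member's, is itself a reaction energy: that of a formal exchange, the cyclobutyl member's reaction run forwards and the fluoro member's run backwards.

The shifts from electronic energy to free energy are -16.4 kcal/mol (the fluoro member) and -16.0 kcal/mol (the cyclobutyl member); that takes the difference from -7.6 kcal/mol to -7.2 kcal/mol: a change of 0.4 kcal/mol.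

In this class, where 387 pairs of 281 reactions are counted, a pair's difference changes by a median of 0.3 kcal/mol, against 15.7 kcal/mol for a reaction energy alone, both as sizes; in eight pairs out of ten the change is 0.6 kcal/mol or less; for the 227 pairs that can be ranked in electronic energy, the ranking in free energy is the same in 219, reversed in none and too close to call in 8; the pairs counted for the class include this pair.

If a pair is a new one of this class, no correction is applied: the difference in electronic energy is taken over in free energy, and eight times out of ten that misses by 0.6 kcal/mol or less; the lower member stays the lower in 219 of 227 pairs that can be ranked; a difference changes by 0.3 kcal/mol in the median, a reaction energy on its own shifts by 15.7 kcal/mol: at least twice as much; the accuracy of the harmonic treatment is not what these counts test.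

This pair: a change of 0.4 kcal/mol in the difference, within the 0.6 kcal/mol that covers eight pairs in ten; the ranking is the same both times: the cyclobutyl member lies lower in electronic energy and in free energy.

How often such an estimate holds was counted on some computed cases of the class; for further cases it may hold less often.

On the same geometries the more reliable ωB97M-V/def2-TZVP gives electronic reaction energies of +23.7 kcal/mol for the fluoro member and +15.9 kcal/mol for the cyclobutyl member.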